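`O=[C:5]=[CH:3]F.BrC=[C:9]=[O:4]`

The bonds you have to make are C3-C9 and C5-O4, and you can read them off the reaction as drawn: `O=[C:5]=[CH:3]F.BrC=[C:9]=[O:4]>>O=[C:5]1[C@H:3](F)/[C:9](=C/Br)[O:4]1`. What happens to the rest? C3-C5 drops to a single bond, and C9-O4 drops to a single bond as well. Where does that leave the atoms? Look at the right-hand side: C3, C5, O4 and C9 now form a four-membered ring. C3 keeps its fluorine, C5 keeps its outer oxygen, and C9 carries a double bond out of the ring to the carbon that bears the bromine. The step drawn here, read from left to right, is a [2+2] cycloaddition of two ketenes to a 4-alkylidene beta-lactone (the diketene type).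

Now you want numbers for this one saddle point. The saddle point and the minima on both sides were optimised at B3LYP-D3(BJ)/def2-SVP in the gas phase. The levels M06-2X/6-31G(d) and PBE0-D3(BJ)/def2-TZVP are single points on those same geometries. That leaves you three questions. How far does a change of level shift the barrier? How high is the barrier at each level? And what becomes of the reaction energy? The level is B3LYP-D3(BJ)/def2-SVP in the gas phase and the energies are given in electronic energy, unless something else is named; a barrier is counted from the separated molecules.

Take the shifts before the barriers themselves. What does M06-2X/6-31G(d) do? In the calculation, set against B3LYP-D3(BJ)/def2-SVP, M06-2X/6-31G(d)//B3LYP-D3(BJ)/def2-SVP moves the barrier, counted from the separated molecules, by 0.3 kcal/mol, which counts as about the same, both in electronic energy in the gas phase. And what about PBE0-D3(BJ)/def2-TZVP, with its own functional and its own basis set? Here, set against B3LYP-D3(BJ)/def2-SVP, PBE0-D3(BJ)/def2-TZVP//B3LYP-D3(BJ)/def2-SVP lowers the barrier, counted from the separated molecules, by 2.1 kcal/mol, both in electronic energy in the gas phase.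

Then come the barriers, level by level. With the saddle point and the minima on both sides kept as optimised at B3LYP-D3(BJ)/def2-SVP, the barrier in electronic energy above the separated molecules in the gas phase comes to 8.4 kcal/mol at B3LYP-D3(BJ)/def2-SVP, 8.0 kcal/mol at M06-2X/6-31G(d) and 6.3 kcal/mol at PBE0-D3(BJ)/def2-TZVP.

Now the other end of the step: how much energy lies between the two sides? The calculation gives the step a -41.5 kcal/mol reaction energy in electronic energy between the separate, relaxed molecules of the two sides at B3LYP-D3(BJ)/def2-SVP in the gas phase. Beside it stands a -47.4 kcal/mol reaction energy in electronic energy between the separate, relaxed molecules of the two sides at M06-2X/6-31G(d)//B3LYP-D3(BJ)/def2-SVP in the gas phase. Then comes a -45.6 kcal/mol reaction energy in electronic energy between the separate, relaxed molecules of the two sides at PBE0-D3(BJ)/def2-TZVP//B3LYP-D3(BJ)/def2-SVP in the gas phase.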